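`N#Cc1cccc([C:3]2=[CH:10][CH2:2][S:4](=O)(=O)[CH2:9][CH:7]=[CH:1]2)c1>>N#Cc1cccc(/[C:3]([CH:10]=[CH2:2])=[CH:1]/[CH:7]=[CH2:9])c1.O=[S:4]=O`

`N#C[C:3]1=[CH:10][CH2:2][S:4](=O)(=O)[CH2:9][CH:7]=[CH:1]1>>N#C/[C:3]([CH:10]=[CH2:2])=[CH:1]/[CH:7]=[CH2:9].O=[S:4]=O`

The pair shown is made of two reactions of a single class: from left to right as drawn, a cheletropic loss of sulfur dioxide from a 2,7-dihydrothiepine 1,1-dioxide to a hexa-1,3,5-triene whose middle double bond is cis along the chain each time.

The 3-cyanophenyl member and the cyano member share one set of reacting atoms. On the left-hand side of each stands a single molecule, a seven-membered ring that runs C3, C10, C2, S4, C9, C7, C1 and back to C3, with two oxygen atoms on S4. On the right-hand side of each stand two molecules: sulfur dioxide, which holds S4, and an open chain of six carbons that runs C2, C10, C3, C1, C7, C9. Two bonds break, C2-S4 and C9-S4, so the ring is gone on the right-hand side. There, C2-C10 rises to a double bond, C3-C1 rises to a double bond and C7-C9 rises to a double bond. C10-C3 drops to a single bond and C1-C7 drops to a single bond.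

The one group that is changed stands on C3, on both sides. In the 3-cyanophenyl member, C3 carries a benzene ring with a cyano group meta to C3; in the cyano member, C3 carries the cyano group directly. C3 is thus itself an atom whose bonds change, as C10-C3 and C3-C1 meet there. Relative to the two bonds that break, the group is further off: C10 separates C3 from C2, and C1 and C7 separate C3 from C9. On the right-hand side, C3 is an inner carbon of the chain.

Lower means more negative or less positive, and a lower member is named only where the two differ by more than 1.0 kcal/mol; both reaction energies are defined alike: the difference between the separate, relaxed molecules of the two sides, with the left-hand side subtracted; what is compared throughout is the electronic reaction energy at B3LYP-D3(BJ)/def2-SVP; in the solvent model no structure is relaxed again: reactants and products stand as optimised in the gas phase.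

In the gas phase the reaction energy of the 3-cyanophenyl member is 13.1 kcal/mol and that of the cyano member 8.8 kcal/mol: a difference of 4.3 kcal/mol, and the cyano member lies lower.

Taken in a conductor-like polarizable continuum model of toluene, the reaction energy is 14.9 kcal/mol in the 3-cyanophenyl member's case and 10.4 kcal/mol in the cyano member's: the cyano member is lower in reaction energy by 4.5 kcal/mol.

The difference, the cyano member's reaction energy less the 3-cyanophenyl member's, is what a formal exchange would cost or give: the cyano member's reaction forwards together with the 3-cyanophenyl member's backwards.

As the medium changes, the 3-cyanophenyl member's reaction energy shifts by +1.8 kcal/mol, the cyano member's by +1.6 kcal/mol; with its sign, the difference is -4.3 kcal/mol before and -4.5 kcal/mol after the change, 0.2 kcal/mol apart.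

Within the class (128 counted pairs from 92 reactions), one reaction energy shifts by 1.6 kcal/mol and a pair's difference by 0.2 kcal/mol (median sizes); in eight pairs out of ten the difference changes by 0.4 kcal/mol at most; of 82 pairs with a lower member in the gas phase, that member is still the lower in the conductor-like model of toluene in 75, the other one in none, and the call is too close in 7; this pair is part of that count.

For a pair of the class that was not counted, the difference in the gas phase serves as the estimate in the conductor-like model of toluene, to within 0.4 kcal/mol eight times out of ten; the ranking is kept in 75 of 82 ranked pairs; for a single reaction energy the median shift is 1.6 kcal/mol, two times the difference's 0.2 kcal/mol or more; the accuracy of the continuum model is not what these counts test.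

Held against that rule, this pair's difference changes by 0.2 kcal/mol, within the rule's 0.4 kcal/mol; the cyano member stays the lower member, in the gas phase and in the conductor-like model of toluene.

How often such an estimate holds was counted on some computed cases of the class; for further cases it may hold less often.

On the same geometries the more reliable ωB97M-V/def2-TZVP gives gas-phase reaction energies of +21.0 kcal/mol for the 3-cyanophenyl member and +17.0 kcal/mol for the cyano member.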